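`C=CC[N+:6](=[CH2:3])[O-:1].CC(C)[C:4]#[CH:5]`

In the structures as drawn, an allyl group sits on N6 of `C=CC[N+:6](=[CH2:3])[O-:1]`, and an isopropyl group sits on C4 of `CC(C)[C:4]#[CH:5]`; the whole reaction reads `C=CC[N+:6](=[CH2:3])[O-:1].CC(C)[C:4]#[CH:5]>>C=CC[N:6]1[CH2:3][C:4](C(C)C)=[CH:5][O:1]1`. The step drawn here, read from left to right, is a 1,3-dipolar cycloaddition of a nitrone to an alkyne. In the nitrone, N6 carries a formal positive charge and has three neighbours: the methylene carbon of the allyl group, C3, which bears two hydrogens and is joined to N6 by a double bond, and O1, which carries a formal negative charge. In the alkyne, C5 bears one hydrogen and stands at the end of the chain. Two bonds form: C3-C4 joins the methylene end of the nitrone to the alkyne carbon that bears the isopropyl group, and O1-C5 joins the oxygen to the alkyne carbon that bears the hydrogen. C3-N6 drops to a single bond, and the triple bond C4-C5 becomes a double bond. The product, `C=CC[N:6]1[CH2:3][C:4](C(C)C)=[CH:5][O:1]1`, is a neutral five-membered ring with the atoms in the order N6, C3, C4, C5, O1. The geometries are those optimised in the gas phase, and a solvent model enters by single-point energies on them; the zero of every barrier is the separated molecules; the barriers told here are electronic energies, all at B3LYP-D3(BJ)/def2-SVP. For this step the calculation gives a barrier of 9.2 kcal/mol in the gas phase and of 12.5 kcal/mol in a conductor-like polarizable continuum model of acetonitrile; the shift with the change of medium is +3.3 kcal/mol. With 473 steps of this class counted, the shifts centre on a median of +3.8 kcal/mol, with eight of ten inside +2.3 kcal/mol to +5.1 kcal/mol; this step, itself counted, lies within that span. As for a further step of this class, to get the barrier in the conductor-like model of acetonitrile, add 3.8 kcal/mol to the one in the gas phase; the margin that goes with the estimate is 1.5 kcal/mol (so far does the span reach from its median); the margin speaks of the shift alone and leaves open whether the continuum model is right. This step's barrier by the rule is 9.2 kcal/mol plus 3.8 kcal/mol, which is 13.0 kcal/mol, beside 12.5 kcal/mol computed in the conductor-like model of acetonitrile, so that 0.5 kcal/mol lies between the two, inside the margin; had nothing been added, 3.3 kcal/mol would lie between the two.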